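`CO[C:4]1=[C:1](OC(C)C)[CH2:3][S:7](=O)(=O)[CH2:8]1>>CO[C:4]([C:1](OC(C)C)=[CH2:3])=[CH2:8].O=[S:7]=O`

`CO[C:4]1=[C:1](c2ccncc2)[CH2:3][S:7](=O)(=O)[CH2:8]1>>CO[C:4]([C:1](c1ccncc1)=[CH2:3])=[CH2:8].O=[S:7]=O`

The pair shown is made of two reactions of a single class: from left to right as drawn, a cheletropic loss of sulfur dioxide from a 3-sulfolene to a diene each time.

Both members start from the same kind of ring, five atoms around: C1, C3, S7, C8 and C4. S7 carries two oxygens and stands between the methylene carbons C3 and C8, the ring double bond joins C1 and C4, and C4 carries a methoxy group. That ring is the one molecule on the left-hand side of each reaction. The right-hand side has two molecules: sulfur dioxide, which is S7 with its two oxygens, and an open chain of four carbons, running C3, C1, C4, C8, with a methylene carbon at each end. C3-S7 breaks and C8-S7 breaks, so the ring is gone and S7 ends up bonded to no carbon. C3-C1 rises to a double bond, C4-C8 rises to a double bond, and C1-C4 drops to a single bond.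

The one group that changes is the group on C1. The isopropoxy member has an isopropoxy group there, bonded through its oxygen; the 4-pyridyl member has a 4-pyridyl ring, bonded through a ring carbon. On the left-hand side this group sits directly on C1, an atom whose bonds change, with C3 next door and S7 two bonds from C1. On the right-hand side it sits on that same atom, now a carbon of the C3-C1 double bond and one end of the C1-C4 single bond.

Neither the kind of energy nor the medium changes: each number is an electronic reaction energy in the gas phase; reaction energies are ranked with their signs, the more negative being the lower, and not ranked at 1.0 kcal/mol or less apart; one definition serves both members: right-hand side less left-hand side, taken between the separate, relaxed molecules of the two sides; structures are not part of the comparison: reactants and products are those optimised at B3LYP-D3(BJ)/def2-SVP for both levels.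

Taken at B3LYP-D3(BJ)/def2-SVP, the reaction energy is 2.4 kcal/mol in the isopropoxy member's case and 6.8 kcal/mol in the 4-pyridyl member's; the two differ by 4.4 kcal/mol, with the isopropoxy member the lower.

At ωB97M-V/def2-TZVP the isopropoxy member shows a reaction energy of 11.2 kcal/mol, the 4-pyridyl member one of 14.6 kcal/mol; the difference comes to 3.4 kcal/mol, and the lower value belongs to the isopropoxy member.

Subtracting the isopropoxy member's reaction energy from the 4-pyridyl member's gives the energy of a formal exchange: the 4-pyridyl member's reaction forwards, the isopropoxy member's backwards.

Putting ωB97M-V/def2-TZVP in place of B3LYP-D3(BJ)/def2-SVP shifts the isopropoxy member's reaction energy by +8.8 kcal/mol and the 4-pyridyl member's by +7.8 kcal/mol; the difference reads +4.4 kcal/mol at B3LYP-D3(BJ)/def2-SVP and +3.4 kcal/mol at ωB97M-V/def2-TZVP and so changes by 1.0 kcal/mol.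

Within the class (397 counted pairs from 293 reactions), one reaction energy shifts by 9.1 kcal/mol and a pair's difference by 0.7 kcal/mol (median sizes); in eight pairs out of ten the difference changes by 1.5 kcal/mol at most; a lower member can be named at B3LYP-D3(BJ)/def2-SVP in 300 pairs: at ωB97M-V/def2-TZVP the same member is lower in 269, the other in none, and the call is too close in 31; this pair is part of that count.

For one more pair from the class, take the difference as it stands at B3LYP-D3(BJ)/def2-SVP and use that value at ωB97M-V/def2-TZVP: eight pairs out of ten stay within 1.5 kcal/mol; of the 300 ranked pairs the ranking survives in 269; for a single reaction energy the median shift is 9.1 kcal/mol, two times the difference's 0.7 kcal/mol or more; the counts compare one setting with the other and give no verdict on either level.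

For this pair the rule is off by 1.0 kcal/mol, a miss within the 1.5 kcal/mol that covers eight pairs in ten; and the isopropoxy member keeps the lower reaction energy from B3LYP-D3(BJ)/def2-SVP to ωB97M-V/def2-TZVP.

How often such an estimate holds was counted on some computed cases of the class; for further cases it may hold less often.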